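How far have the two new bonds come when this step reaches its transition state, and what does that point cost? The step as drawn is `O=C(C(F)(F)F)/[CH:2]=[S+:7]/[O-:1].c1coc(C[C:5]#[CH:6])n1>>O=C(C(F)(F)F)[C@@H:2]1[S:7][O:1][CH:6]=[C:5]1Cc1ncco1`. As drawn, from left to right, this step is a 1,3-dipolar cycloaddition of a sulfine (a thiocarbonyl oxide) to an alkyne. This sulfine has two forms, and this step starts from the one with the larger group on carbon across from the oxygen; its barrier and reaction energy count from that form alone. Here partner A is `O=C(/[CH:2]=[S+:7]/[O-:1])C(F)(F)F`, which bears O1, C2 and S7, and partner B is `[CH:6]#[C:5]Cc1ncco1`, which bears C5 and C6.

In partner A, C2 carries a hydrogen and a carbonyl group bearing a trifluoromethyl group, and S7, with the formal positive charge, links C2 to O1, which has the formal negative charge. In partner B, C5 and C6 are joined by a triple bond; C6 carries a hydrogen, and C5 carries a methylene group leading to a five-membered ring with one oxygen and one nitrogen. Two bonds form, C2-C5 and O1-C6, and a five-membered ring closes through C2, S7, O1, C6 and C5. C2-S7 drops to a single bond, and C5-C6 goes from triple to double as drawn.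

For the bonds that change, the bond orders are of Wiberg's kind, in the IAO basis and the charges are IAO charges, at B3LYP-D3(BJ)/def2-SVP. At the transition state the reacting atoms form a ring of five atoms, and the carbonyl group on C2 is s-trans. How long are the forming bonds there, and is one further along? The optimised structure has 2.28 Å for C2-C5 and 2.02 Å for O1-C6 at the transition state. Their bond orders come to a bond order of 0.32 for C2-C5 and a bond order of 0.37 for O1-C6. C2-C5 has made 32% of its change in bond order, and O1-C6 has made 33% of its change in bond order. O1-C6 and C2-C5 are about equally far along at the transition state, with a synchronicity of 0.97 at the transition state. This is an early transition state, and the path runs in one stage.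

What of the bonds that lose order? The same structure has a bond order of 1.30 for C2-S7 at the transition state, a bond order of 1.16 for S7-O1 and a bond order of 2.44 for C5-C6. Which partner gives electrons? Partner B has given up 0.12 e of charge at the transition state, and partner A has taken up 0.12 e of charge at the transition state.

What does the climb cost? Unless something else is named, an energy here is an electronic energy at ωB97M-V/def2-TZVP on geometries from B3LYP-D3(BJ)/def2-SVP in the gas phase and a barrier is counted from the complex of the two partners. The calculation gives a barrier of 28.7 kcal/mol above the complex of the two partners, in electronic energy at ωB97M-V/def2-TZVP//B3LYP-D3(BJ)/def2-SVP in the gas phase. What does it take to bend each partner into shape, and what comes back from their contact? In the computed energies, the 14.7 kcal/mol of electronic energy to distort partner A, the 12.5 kcal/mol of electronic energy to distort partner B and the electronic interaction energy of -19.7 kcal/mol between them add up to the barrier of 7.5 kcal/mol in electronic energy above the separated molecules at B3LYP-D3(BJ)/def2-SVP in the gas phase.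

Where does the step end? At the end of the path the ring is closed, with C2-C5 at 1.52 Å at the product end of the path and O1-C6 at 1.35 Å. The step closes with a reaction energy that comes to -46.6 kcal/mol between the minima at the two ends of the path, in electronic energy at ωB97M-V/def2-TZVP//B3LYP-D3(BJ)/def2-SVP in the gas phase.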